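All the forecaster could see was the drawn reaction, with the bonds that change marked on it; it saw no number from any calculation. The step as drawn is `CC(=O)c1ccc([C:6](=[O:5])/[CH:2]=[C:3](/C)[O:8][CH:9]=O)cc1>>CC(=O)c1ccc(/[C:6]([O:5][CH:9]=O)=[CH:2]/[C:3](C)=[O:8])cc1`. As drawn, from left to right, this step is a 1,5-shift of an acyl group between the two oxygens of an enol ester of a 1,3-dicarbonyl compound.

Reading the left side, C9 is the formyl carbon, bound to the enol oxygen O8. C3 carries O8 and a methyl group, and C2 joins C3 to C6. C6 is the ketone carbon with O5 on it, and it is attached to a benzene ring that also carries an acetyl group. No bond of that acetyl group changes. The formyl group has to leave O8 and land on O5: O5-C9 forms and O8-C9 breaks. The bridge between the two oxygens must rearrange to match. In the drawing, O5-C6 drops to a single bond, C6-C2 rises to a double bond, C2-C3 drops to a single bond and C3-O8 rises to a double bond. The right side is a methyl ketone at C3 and an enol formate at C6.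

The forecaster reasoned that this shuffle of electrons around a closed loop of atoms should be easy. It reasoned that C9 would have to pass through a tetrahedral arrangement with both partial bonds long and weak, and it judged that this would cost real energy. The forecaster guessed a figure for the barrier by weighing those two points. The forecaster thought that conjugation with the ring would make O5 a somewhat reluctant donor, and that the reactant would be a little the more stable side. It concluded that the transition state would be central. The forecaster expected both partial bonds to C9 to be long and nearly equal, and it guessed a figure for each.

Now the calculation, beginning with the height of the climb. Unless something else is named, an energy here is an electronic energy at M06-2X/def2-TZVP on geometries from B3LYP-D3(BJ)/def2-SVP in the gas phase, and a barrier is counted from the minimum at the reactant end of the path. The calculation gives a 13.3 kcal/mol barrier in electronic energy above the minimum at the reactant end of the path at M06-2X/def2-TZVP//B3LYP-D3(BJ)/def2-SVP in the gas phase. The blind forecast of 28.0 kcal/mol for the barrier in electronic energy above the minimum at the reactant end of the path at M06-2X/def2-TZVP//B3LYP-D3(BJ)/def2-SVP in the gas phase came out 14.7 kcal/mol too high.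

Next come the two bonds to C9. For scale, the computed structures have O8-C9 measuring 1.37 Å at the reactant end of the path, and O5-C9 measuring 1.38 Å at the product end of the path. At the saddle point, the forming bond comes to O5-C9 measuring 1.67 Å at the transition state. The forecast of 1.86 Å for O5-C9 came out 0.19 Å too long. The breaking bond stands at O8-C9 measuring 1.68 Å. The forecast of 1.80 Å for O8-C9 came out 0.12 Å too long, which counts as a hit.

Lengths alone leave the electrons out of the account, and a second measure helps. By bond order is meant the Wiberg bond order in the IAO basis, by charge the IAO charge, at B3LYP-D3(BJ)/def2-SVP. For the bridge, the calculation has a C6-C2 bond order of 1.35 at the transition state and a C3-O8 bond order of 1.38. Its other two bonds come to an O5-C6 bond order of 1.35 and a C2-C3 bond order of 1.36.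

The three atoms at the heart of the transfer can be followed by charge. On the oxygen that receives the formyl group there is a charge of -0.43 e on O5 at the reactant end of the path, then a charge of -0.37 e on O5 at the transition state. The oxygen that gives it up has a charge of -0.32 e on O8 at the reactant end of the path, then a charge of -0.36 e on O8 at the transition state. The formyl carbon shows a charge of 0.42 e on C9 at the reactant end of the path, then a charge of 0.42 e on C9 at the transition state.

What remains is the shape of the path and the place of the saddle point on it. The path has a single stage. The two bonds to C9 have orders of their own to compare: the optimised structure has an O5-C9 bond order of 0.54 at the transition state and an O8-C9 bond order of 0.53. At the transition state, O5-C9 and O8-C9 are about equally far along, with a synchronicity of 0.96 at the transition state. O5-C9 has covered 53% of the way to its product bond order at the transition state, and O8-C9 has covered 49% of the way to its product bond order. On average the two forming and breaking bonds stand at 51% of their change in bond order. The blind forecast that the transition state would be central holds: the transition state is central.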